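`F[C:4]1=[CH:3][CH2:8][N:9]=[N:1][C@H:2]1c1ccccc1>>F/[C:4]([CH:3]=[CH2:8])=[CH:2]/c1ccccc1.[N:9]#[N:1]`

`COC[C:4]1=[CH:3][CH2:8][N:9]=[N:1][C@@H:2]1c1ccccc1>>COC/[C:4]([CH:3]=[CH2:8])=[CH:2]/c1ccccc1.[N:9]#[N:1]`

The two reactions shown share their class: either one, taken from left to right as drawn, is a retro-Diels-Alder loss of dinitrogen from a 3,6-dihydropyridazine to a diene.

The fluoro member and the methoxymethyl member both have a single molecule on the left-hand side, built on one six-membered ring that holds two adjacent nitrogen atoms. In ring order its atoms are C2, C4, C3, C8, N9 and N1; C2 carries a phenyl group and one hydrogen, and C8 is a methylene carbon. The right-hand side of each reaction holds two molecules: dinitrogen, made of N1 and N9, and an open chain of four carbons, C8, C3, C4 and C2, with the phenyl group at its C2 end. C8-N9 and C2-N1 break, and the ring is gone. C8-C3 and C4-C2 each rise to a double bond, N1-N9 rises to a triple bond, and C3-C4 drops to a single bond. The one group that is changed stands on C4: a fluorine atom in the fluoro member, and in the methoxymethyl member a methoxymethyl group joined through its methylene carbon. On the left-hand side C4 is a ring atom of the C3-C4 double bond; on the right-hand side it is an inner atom of the chain, in the C4-C2 double bond. C4 is thus itself an atom whose bonds change, and it is bonded to C2, one end of a breaking bond. C3 stands between C4 and C8, the end of the other breaking bond.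

A reaction energy is, for both members, the difference between the separate, relaxed molecules of the two sides, left-hand side subtracted from right-hand side; reaction energies are ranked with their signs, the more negative being the lower, and not ranked at 1.0 kcal/mol or less apart; the level B3LYP-D3(BJ)/def2-SVP and the gas phase are common to the four reaction energies; neither kind of energy has structures of its own: structures and harmonic frequencies are those of B3LYP-D3(BJ)/def2-SVP; free energy is meant at 298.15 K, with each molecule as an ideal gas at 1 atm; both reactions split one molecule into two; the entropy gained with the new free motion enters only the free energy, with a minus sign.

The fluoro member's reaction energy in electronic energy amounts to -36.4 kcal/mol, the methoxymethyl member's to -32.9 kcal/mol; the two differ by 3.5 kcal/mol, with the fluoro member the lower.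

In free energy the reaction energy of the fluoro member is -50.9 kcal/mol and that of the methoxymethyl member -47.9 kcal/mol: a difference of 3.0 kcal/mol, and the fluoro member lies lower.

The difference, the methoxymethyl member's reaction energy less the fluoro member's, is itself a reaction energy: that of a formal exchange, the methoxymethyl member's reaction run forwards and the fluoro member's run backwards.

The fluoro member's reaction energy shifts by -14.5 kcal/mol between electronic energy and free energy; the methoxymethyl member's shifts by -15.0 kcal/mol; the difference reads +3.5 kcal/mol in electronic energy and +3.0 kcal/mol in free energy and so changes by 0.5 kcal/mol.

For this class the count runs over 315 pairs, which draw on 253 reactions: signs aside, the median is 14.8 kcal/mol for a reaction energy's shift and 0.4 kcal/mol for a difference's change, and 0.8 kcal/mol bounds the change in eight pairs out of ten; for the 240 pairs that can be ranked in electronic energy, the ranking in free energy is the same in 216, reversed in none and too close to call in 24; this pair was itself counted.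

In the case of one more pair from this class, no correction is applied: the difference in electronic energy is taken over in free energy, and eight times out of ten that misses by 0.8 kcal/mol or less; the lower member stays the lower in 216 of 240 pairs that can be ranked; for a single reaction energy the median shift is 14.8 kcal/mol, two times the difference's 0.4 kcal/mol or more; the accuracy of the harmonic treatment is not what these counts test.

Carried over unchanged, this pair's difference would be off by 0.5 kcal/mol, within the 0.8 kcal/mol allowed; in electronic energy as in free energy, the lower reaction energy belongs to the fluoro member.

How often such an estimate holds was counted on some computed cases of the class; for further cases it may hold less often.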